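Here is what the forecaster had in front of it, class: `c1coc(-c2ccc[c:2]([N+:8]#[C-:6])c2)c1>>c1coc(-c2ccc[c:2]([C:6]#[N:8])c2)c1`. The forecaster pictured the carbon-nitrogen triple bond staying intact and swivelling. It expected C2 to sit over the middle of that unit at the saddle point, partly bonded to both ends. As drawn, from left to right, this step is a rearrangement of an isocyanide to a nitrile.

Read the drawing with me. On the left, N8 carries the benzene ring at C2 and is triply bonded to the terminal atom C6, with a formal plus on N8 and a formal minus on C6. On the right, C2 holds C6, and N8 is the terminal atom. So C2-N8 breaks and C2-C6 forms. You will also see a furan ring on the benzene ring, meta to C2.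

What would set the barrier? The forecaster argued that the cost would lie in breaking a strong carbon-nitrogen sigma bond while the new carbon-carbon bond was still only partly formed. It expected an aryl group to help somewhat relative to an alkyl one, because the ring could delocalize the electron deficiency at the bridging carbon. The forecaster judged that the furan ring would have only a weak and indirect influence at C2. From there it guessed a barrier somewhat under that of a typical alkyl isocyanide.

And the geometry? The forecaster reasoned that C2-N8 would be stretched well beyond its normal length. It expected C2-C6 to be slightly longer still, since carbon-carbon bonds should run longer than carbon-nitrogen ones. The forecaster concluded that the bridged arrangement would make the transition state central.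

Now open the calculation. The path has a single stage. Its saddle point carries a single imaginary frequency of 397i cm-1. Inside that motion, C2-C6 makes up 19% of the stretching of the two forming and breaking bonds in the imaginary mode, and C2-N8 makes up 81% of the stretching of the two forming and breaking bonds in the imaginary mode.

Take C2-C6: the calculation has C2-C6 at 1.44 Å at the product end of the path and C2-C6 at 1.64 Å at the transition state. The forecast of 1.85 Å for C2-C6 came out 0.21 Å too long. Turn to C2-N8, where the optimised structures give C2-N8 at 1.38 Å at the reactant end of the path and C2-N8 at 1.79 Å at the transition state. The forecast of 1.80 Å for C2-N8 came out 0.01 Å too long, which counts as a hit.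

How far have the two bonds come at the saddle point? The bond orders are of Wiberg's kind, in the IAO basis and the charges are IAO charges, at B3LYP-D3(BJ)/def2-SVP. The saddle point shows a bond order of 0.69 for C2-C6 at the transition state and a bond order of 0.44 for C2-N8. C2-C6 stands at 62% of its change in bond order, and C2-N8 stands at 59% of its change in bond order. The two forming and breaking bonds have made 61% of their change in bond order on average. The blind forecast that the transition state would be central does not hold: the transition state is late.

Now the energies. What follows is free energy (harmonic, 1 M) at ωB97M-V/def2-TZVP on geometries from B3LYP-D3(BJ)/def2-SVP in the gas phase wherever nothing else is named, with each barrier counted from the minimum at the reactant end of the path. Across the two ends of the path, the calculation sets a reaction energy in free energy (harmonic, 1 M) between the minima at the two ends of the path at ωB97M-V/def2-TZVP//B3LYP-D3(BJ)/def2-SVP in the gas phase that comes to -19.2 kcal/mol.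

What does a continuum medium do to the climb? Going from the gas phase to the SMD (solvation model based on density) continuum model of acetonitrile at B3LYP-D3(BJ)/def2-SVP, in electronic energy, moves the barrier, counted from the reactant at its lowest located minimum, by 0.5 kcal/mol, which counts as about the same. Going from the gas phase to the SMD (solvation model based on density) continuum model of toluene at B3LYP-D3(BJ)/def2-SVP, in electronic energy, moves the barrier, counted from the reactant at its lowest located minimum, by 0.3 kcal/mol, which counts as about the same.

So how high is the climb, level by level? On the geometries optimised at B3LYP-D3(BJ)/def2-SVP, the saddle point's and those of the minima on both sides, the barrier in free energy (harmonic, 1 M) above the minimum at the reactant end of the path in the gas phase comes to 40.8 kcal/mol at B3LYP-D3(BJ)/def2-SVP, 36.8 kcal/mol at M06-2X/def2-TZVP, 39.9 kcal/mol at PBE0-D3(BJ)/def2-SVP, 37.1 kcal/mol at ωB97X-D/6-311+G(d,p) and 35.8 kcal/mol at ωB97M-V/def2-TZVP. The blind forecast of 34.0 kcal/mol for the barrier in free energy (harmonic, 1 M) above the minimum at the reactant end of the path at ωB97M-V/def2-TZVP//B3LYP-D3(BJ)/def2-SVP in the gas phase came out 1.8 kcal/mol too low, which counts as a hit.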